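`C[C:9]1=[CH:6][C@@:5]2(c3ccccc3)[CH:1]=[CH:8][C@@H:7]1[C:2](=O)[O:10]2`

Trust only what the drawing shows. C5 carries a phenyl group and is bonded to O10, and O10 links C5 to C2, which also bears the carbonyl oxygen. C2 is bonded in turn to C7, a ring carbon with one hydrogen. C7 stands next to C9, and C9 carries the methyl group. The ring holds two double bonds, C8-C1 and C9-C6.

The reaction as drawn is `C[C:9]1=[CH:6][C@@:5]2(c3ccccc3)[CH:1]=[CH:8][C@@H:7]1[C:2](=O)[O:10]2>>O=[C:2]=[O:10].C[c:9]1[cH:7][cH:8][cH:1][c:5](-c2ccccc2)[cH:6]1`.

The step drawn here, read from left to right, is a retro-Diels-Alder loss of carbon dioxide from the bicyclic adduct of a 2-pyrone and an alkyne.

Two bonds break, C7-C2 and C5-O10. C2 and O10 leave as carbon dioxide, while C1, C5, C6, C7, C8 and C9 remain in the new benzene ring.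

What would one expect from these structures alone? The forecaster reasoned that the new benzene ring would begin to be felt at the transition state, and that the stable leaving molecule would keep the barrier down. The forecaster thought the phenyl group on C5 and the methyl group on C9 would help modestly. The forecaster reasoned that loosening C5-O10 would put electron deficiency on a well stabilized benzylic, allylic carbon. The forecaster judged C7 only a secondary carbon, and it reasoned that C5-O10 should stretch first. C7-C2 should then go in the same concerted event, with a single transition state. The forecaster concluded that so strongly exothermic a reaction should have an early transition state.

Now for the calculation, whose terms must be plain: barriers are counted from the minimum at the reactant end of the path; unless something else is named they are given in electronic energy, in the gas phase, at B3LYP-D3(BJ)/def2-SVP. Bond orders are Wiberg bond orders in the IAO basis.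

Where do C7-C2 and C5-O10 stand on the climb? 25% into the stretch of the path in which the bonds change, the electronic energy at B3LYP-D3(BJ)/def2-SVP in the gas phase stands at 10.3 kcal/mol above the minimum at the reactant end of the path; C7-C2 is 1.63 Å long (bond order 0.79), C5-O10 is 1.84 Å long (0.55).

And the transition state, where does it lie? The transition state comes at 33% of the stretch of the path in which the bonds change. The blind forecast that the transition state would be early holds: the two breaking bonds have made 34% of their change in bond order at the transition state, on average: by that measure (under 40% early, over 60% late) it is early; where it lies on the way, in per cent of the stretch, is another measure.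

How high is the climb, then? The calculation finds a 15.4 kcal/mol barrier in electronic energy above the minimum at the reactant end of the path at ωB97M-V/def2-TZVP//B3LYP-D3(BJ)/def2-SVP in the gas phase. Beside it stands a 10.8 kcal/mol barrier in electronic energy above the minimum at the reactant end of the path at B3LYP-D3(BJ)/def2-SVP in the gas phase. The blind forecast of 28.0 kcal/mol for the barrier in electronic energy above the minimum at the reactant end of the path at B3LYP-D3(BJ)/def2-SVP in the gas phase was 17.2 kcal/mol too high.

Which of C5-O10 and C7-C2 really moves first? C5-O10 is half changed at 34% of the stretch of the path in which the bonds change, and C7-C2 is half changed at 55% of that stretch. On the sequence: the blind forecast that C5-O10 would change before C7-C2 along the path holds: along the path C5-O10 changes before C7-C2. The forecast that the path would run in one stage holds: along the path the bonds change in one stage.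

How much of C7-C2 and C5-O10 is left at the far side of the stretch? 99% into the stretch of the path in which the bonds change, the electronic energy at B3LYP-D3(BJ)/def2-SVP in the gas phase stands at 26.3 kcal/mol below the minimum at the reactant end of the path; C7-C2 is 2.40 Å long (bond order 0.08), C5-O10 is 2.39 Å long (0.02).

The point at 99% of that stretch is not the path's end: its energy stands 26.7 kcal/mol above the minimum at the product end of the path. For the step as a whole, the calculation gives a reaction energy in electronic energy between the minima at the two ends of the path at B3LYP-D3(BJ)/def2-SVP in the gas phase that comes to -53.0 kcal/mol.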